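The reaction `[BH3-:1][NH3+:3].Fc1ccc(C[CH:8]=[O:4])cc1>>[BH2:1][NH2:3].Fc1ccc(C[CH2:8][OH:4])cc1` asks for two bonds to be made, H3-O4 and H1-C8, and two to be broken, H3-N3 and B1-H1. As drawn, from left to right, this step is a transfer of two hydrogens from an amine borane to a carbonyl group.

The amine borane, `[BH3-:1][NH3+:3]`, is a single bond between B1 and N3 with three hydrogens on each of these two atoms. As drawn, B1 carries a formal negative charge and N3 a formal positive charge. Of the three hydrogens on N3, the one named H3 takes part in the step, and the other two remain on N3. Of the three hydrogens on B1, the one named H1 takes part, and the other two remain on B1.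

The partner, `[O:4]=[CH:8]Cc1ccc(F)cc1`, is an aldehyde. Its carbonyl carbon C8 bears one hydrogen, a double bond to O4 and a methylene group. That methylene group links C8 to a six-membered benzene ring, and the ring carries a fluorine para to the methylene group. O4 is bonded to C8 alone and bears no hydrogen.

The two hydrogens end on different atoms of the carbonyl group: H3, from nitrogen, on O4, and H1, from boron, on C8. In the same step C8-O4 drops to a single bond. The ring and its fluorine stand outside the bonds that change.

The products are `[BH2:1][NH2:3]` and `[OH:4][CH2:8]Cc1ccc(F)cc1`. In the alcohol, O4 now bears the former H3 as a hydroxyl group and C8 bears two hydrogens. In the other product, B1 and N3 bear two hydrogens each, and neither atom carries a formal charge.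

Gas phase, electronic energies, barriers from the complex of the two partners; the geometries come from B3LYP-D3(BJ)/def2-SVP. From the separated molecules this step's barrier at M06-2X/def2-TZVP reads -1.2 kcal/mol: the minus sign means that the saddle point lies below them; they first bind to a complex 12.2 kcal/mol below them, and from that complex the barriers here are counted. At M06-2X/def2-TZVP this step's barrier is 11.0 kcal/mol, at ωB97M-V/def2-TZVP 13.4 kcal/mol: a move by +2.4 kcal/mol. The 155 steps of its class computed alike show +2.3 kcal/mol in the median for that change, eight of ten between +1.7 kcal/mol and +2.9 kcal/mol: this step lies inside that span. For a next step of this class computed alike: add the class's median to the barrier at M06-2X/def2-TZVP and allow for 0.6 kcal/mol: in eight of ten or more of these steps the sum lay that near the barrier at ωB97M-V/def2-TZVP. On this step itself 11.0 kcal/mol with the median added gives 13.3 kcal/mol, 0.1 kcal/mol from the 13.4 kcal/mol at ωB97M-V/def2-TZVP: within that allowance; without the median added the miss is 2.4 kcal/mol; this step is one of the 155 steps counted.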